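The forecaster could see the two drawn structures, the list of bonds that change, and the method to be used; it saw no energy and no geometry. The starting material is `N=[C:7]=[N:8][CH2:1]O`, a carbodiimide whose nitrogen N8 carries a hydroxymethyl group. The product is `[H]/N=[C:7]1/[NH:8][CH:1]1O`, a three-membered ring made of C1, C7 and N8, with the hydroxyl group still on C1 and an imino group outside the ring on C7. With labels the step reads `N=[C:7]=[N:8][CH2:1]O>>[H]/N=[C:7]1/[NH:8][CH:1]1O`. To get there, C1-C7 forms, N8-H1 forms and C1-H1 breaks. The four reacting atoms C1, C7, N8 and H1 make up the ring of the transition state.

The forecaster reasoned that the hydrogen would have to travel through a tight, compressed arrangement of these four atoms. It thought that the hydroxyl group on C1 and the outer imino nitrogen on C7 could help only slightly. The barrier was therefore expected to be very high, of the kind the forecaster associated with hydrogen shifts that also build small rings. The forecaster judged that the product would lie above the reactant in energy. It also reasoned that the ring should be all but closed before H1 could land on N8. From these two points the forecaster concluded that the transition state would be late. The carbon-carbon contact was expected to be short already, and the carbon-hydrogen bond should be considerably stretched.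

Now to the calculated structure of the saddle point. The ring-closing contact comes out as a C1-C7 distance of 1.54 Å at the transition state, to be set beside a C1-C7 distance of 1.47 Å at the product end of the path. On this contact, the blind forecast of 1.95 Å for C1-C7 at the transition state is 0.41 Å longer than the calculated value. The bond that gives up the hydrogen shows a C1-H1 distance of 1.19 Å, against a C1-H1 distance of 1.11 Å at the reactant end of the path. The blind forecast of 1.35 Å for C1-H1 at the transition state is 0.16 Å longer than the calculated value. The hydrogen's new partner stands at an N8-H1 distance of 1.40 Å.

How far has each bond come? A word on terms: by bond order is meant the Wiberg bond order in the IAO basis, by charge the IAO charge, at B3LYP-D3(BJ)/def2-SVP. In the calculation, C1-C7 has made 86% of its change in bond order at the transition state, while C1-H1 has made 37% of its change in bond order and N8-H1 has made 32% of its change in bond order. The motion over the top has a single imaginary frequency of 1086i cm-1, and of the stretching of the three forming and breaking bonds in the imaginary mode, N8-H1 makes up 80%. Across the set, on average the three forming and breaking bonds stand at 51% of their change in bond order at the transition state. As to where the saddle point lies on the path, the blind forecast that the transition state would be late does not hold: the saddle point is central.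

That leaves the energies, and for these the level is M06-2X/def2-TZVP//B3LYP-D3(BJ)/def2-SVP in the gas phase and the energies are given in electronic energy, unless something else is named; a barrier is counted from the minimum at the reactant end of the path. The iminoaziridine side of the path is reached with a reaction energy in electronic energy between the minima at the two ends of the path at M06-2X/def2-TZVP//B3LYP-D3(BJ)/def2-SVP in the gas phase that comes to 24.7 kcal/mol. Two other functionals on the same structures give an 83.0 kcal/mol barrier in electronic energy above the minimum at the reactant end of the path at B3LYP-D3(BJ)/def2-SVP in the gas phase and a 79.6 kcal/mol barrier in electronic energy above the minimum at the reactant end of the path at ωB97M-V/def2-TZVP//B3LYP-D3(BJ)/def2-SVP in the gas phase. The climb itself comes out as an 81.6 kcal/mol barrier in electronic energy above the minimum at the reactant end of the path at M06-2X/def2-TZVP//B3LYP-D3(BJ)/def2-SVP in the gas phase. For the height of this climb, the blind forecast of 62.0 kcal/mol for the barrier in electronic energy above the minimum at the reactant end of the path at M06-2X/def2-TZVP//B3LYP-D3(BJ)/def2-SVP in the gas phase lies 19.6 kcal/mol under the calculated value.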